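`COC(OC)/[CH:5]=[CH:8]/[CH2:4][SiH3:1]`

Si1-C5 forms and Si1-C4 breaks, while C4-C8 rises to a double bond and C8-C5 drops to a single bond. These four changes belong to one step, written with its labels as `COC(OC)/[CH:5]=[CH:8]/[CH2:4][SiH3:1]>>COC(OC)[C@H:5]([CH:8]=[CH2:4])[SiH3:1]`.

The reactant, `COC(/C=C/C[SiH3])OC`, is a single open-chain molecule, and its labelled form `COC(OC)/[CH:5]=[CH:8]/[CH2:4][SiH3:1]` shows three carbons in a row at the reacting centre: C5, C8 and C4. C5 and C8 are the two alkene carbons, each with one hydrogen, and the alkene is drawn trans. C4 is a methylene carbon, with two hydrogens, and it joins the alkene to silicon. Si1 carries three hydrogens and has C4 as its only carbon neighbour. The other substituent on the alkene sits on C5: a dimethoxymethyl group, whose central carbon bears one hydrogen and two methoxy groups. C8 carries nothing apart from its hydrogen.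

The product, `C=C[C@H]([SiH3])C(OC)OC`, labelled `COC(OC)[C@H:5]([CH:8]=[CH2:4])[SiH3:1]`, is an isomer of the reactant. The silyl group, still with its three hydrogens, now stands on C5, at the opposite end of the three-carbon unit. C5 is now a saturated carbon with four different substituents: one hydrogen, Si1, the dimethoxymethyl group and C8. It is drawn as one configuration, and the reactant has no such stereocentre. C8 keeps its single hydrogen and is again an alkene carbon, now with C4 as its partner, and C4 is a terminal methylene end. The dimethoxymethyl group stays on C5, and its two methoxy groups appear unchanged in the product. Silicon and the dimethoxymethyl group, at opposite ends of the three-carbon unit in the reactant, share one carbon in the product, and the alkene now lies at the end of the chain that silicon has left.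

This reaction's class has a card, which rests on 33 reactions of our own computing; each is, as drawn, a 1,3-silyl shift of an allylsilane, and has a path that joins its two ends; all of them start from an (E)- or (Z)-3-substituted allylsilane with three hydrogens on silicon, an (E)-3-substituted allyldimethylsilane, or an (E)-crotylsilane with two hydrogens and an aryl or tert-butyl group on silicon; the card was counted without this reaction, of which the same holds. Energies are electronic energies at ωB97M-V/def2-TZVP//B3LYP-D3(BJ)/def2-SVP in the gas phase; a barrier counts from the minimum at the reactant end of the path. On the card the middle eight tenths of the barriers run from 45.4 kcal/mol to 49.9 kcal/mol, around a median of 47.1 kcal/mol: that median is the estimate for this reaction. As an estimate for a member left out, the median of the others has a mean absolute error of 1.8 kcal/mol; for 76% of the members it lies within two kcal/mol. Calculated, this reaction's barrier is 46.5 kcal/mol. This barrier lies inside the span in which eight of ten of the card's barriers lie. The estimate missed by 0.6 kcal/mol, too high; that is smaller than the card's mean error of 1.8 kcal/mol. At the saddle point, Si1-C5: between 2.29 Å and 2.40 Å in eight of ten of the card's reactions, 2.36 Å in their median, which is the estimate, 2.32 Å in the calculation, 0.04 Å apart; Si1-C4: between 2.33 Å and 2.49 Å in eight of ten of the card's reactions, 2.37 Å in their median, which is the estimate, 2.31 Å in the calculation, 0.06 Å apart. Judged by how far the bond changes have come, the transition state is central.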